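The groups on the reacting atoms stand in the drawn step itself: `[BH3-:3][NH3+:4].COc1ccccc1[C:9](C(F)(F)F)=[O:7]>>[BH2:3][NH2:4].COc1ccccc1[C@@H:9](C(F)(F)F)[OH:7]`. The step drawn here, read from left to right, is a transfer of two hydrogens from an amine borane to a carbonyl group. In `[BH3-:3][NH3+:4]`, B3 and N4 are joined by a single bond, with a formal negative charge on B3 and a formal positive charge on N4. Each of these two atoms carries three hydrogens and nothing else: H3 is one of those on B3, H4 one of those on N4. In `COc1ccccc1[C:9](C(F)(F)F)=[O:7]`, C9 is the carbonyl carbon, doubly bonded to O7. Its two other neighbours are a trifluoromethyl group and a benzene ring, and the ring carbon adjacent to the point of attachment bears a methoxy group. O7 has no further substituent. Two bonds break in the step, H4-N4 and B3-H3. Two bonds form, H4-O7 and H3-C9, and C9-O7 drops to a single bond. H4 passes from nitrogen to oxygen, H3 from boron to carbon. The methoxy group, the trifluoromethyl group and the ring keep all their bonds. On the right, `[BH2:3][NH2:4]` has two hydrogens left on B3 and two on N4, and neither atom carries a formal charge. In `COc1ccccc1[C@@H:9](C(F)(F)F)[OH:7]`, O7 and H4 make up the new hydroxyl group, and C9 bears the former H3 beside O7, the trifluoromethyl group and the aryl ring: four different groups, drawn with one defined configuration. Counted from the complex of the two partners: electronic energies, gas phase, geometries from B3LYP-D3(BJ)/def2-SVP throughout. The two molecules first bind to a complex that lies 10.7 kcal/mol below them at B3LYP-D3(BJ)/def2-SVP; the saddle point lies above that complex and 4.6 kcal/mol below the separated molecules: hence the barriers here count from the complex. Keep basis-set superposition in mind: with a double-zeta basis, partners that sit close use each other's basis functions, so the complex and the saddle point both come out a few kcal/mol too low relative to the separated molecules. At B3LYP-D3(BJ)/def2-SVP this step's barrier is 6.1 kcal/mol, at ωB97M-V/def2-TZVP 8.6 kcal/mol: a move by +2.5 kcal/mol. Over 155 steps of the class, computed alike, that change has a median of +3.4 kcal/mol; its middle eight tenths run from +2.4 kcal/mol to +4.3 kcal/mol: this step lies inside that span. Add the class's median to a barrier at B3LYP-D3(BJ)/def2-SVP: in eight of ten or more of these steps the sum lay within 1.0 kcal/mol of the barrier at ωB97M-V/def2-TZVP; on a next step of the class allow for as much. This step's own sum, 9.5 kcal/mol, misses its barrier at ωB97M-V/def2-TZVP by 0.9 kcal/mol: within the allowance; with nothing added the two barriers lie 2.5 kcal/mol apart; this step is itself among the 155 steps counted.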